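`CC(C)C/[C:6](=[CH:8]/[C:1](C)=[N:4]/C)[CH3:2]`

On the left of the drawing, an isobutyl group and a methyl group sit on C6, and a methyl group and an imine nitrogen sit on C1: `CC(C)C/[C:6](=[CH:8]/[C:1](C)=[N:4]/C)[CH3:2]>>CC(C)C[C:6](/[CH:8]=[C:1](/C)[NH:4]C)=[CH2:2]`. The methyl carbon on C6 is C2, and it carries the hydrogen H2 that moves. N4 bears a methyl group of its own, and C8 links C6 to C1. H2-C2 breaks and H2-N4 forms. C2-C6 rises to a double bond, and so does C8-C1. C6-C8 drops to a single bond, and so does C1-N4.

The step drawn here, read from left to right, is a [1,5] sigmatropic shift of hydrogen from a methyl group, cis to the imine carbon and facing the lone pair of nitrogen, to the nitrogen of a 1-azadiene, giving a dienamine.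

How hard should that be? The forecaster reasoned that the carbon-hydrogen bond must be largely broken before the new bond forms. It expected the chain to have to fold into a ring for the hydrogen to reach N4. The forecaster reasoned that the lone pair and the electronegativity of nitrogen should help the transfer. It expected a barrier below that of an all-carbon chain. The forecaster judged the isobutyl group and the methyl group on C1 to be spectators.

The forecaster also weighed the two ends of the step. It reasoned that the imine form is normally the more stable tautomer. It thought that the product gives up alkene substitution. The lone pair on nitrogen was expected to make up part of that loss. The forecaster concluded that the product would lie above the reactant.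

The level is ωB97M-V/def2-TZVP//B3LYP-D3(BJ)/def2-SVP in the gas phase, the energies are given in electronic energy and a barrier is counted from the reactant at its lowest located minimum, unless something else is named.

The transfer of H2 from C2 to N4 meets a barrier that comes to 27.0 kcal/mol in electronic energy above the reactant at its lowest located minimum at ωB97M-V/def2-TZVP//B3LYP-D3(BJ)/def2-SVP in the gas phase. The blind forecast of 33.0 kcal/mol for the barrier in electronic energy above the reactant at its lowest located minimum at ωB97M-V/def2-TZVP//B3LYP-D3(BJ)/def2-SVP in the gas phase came out 6.0 kcal/mol too high.

That same saddle point can be quoted in other kinds of energy. Next in line stands a barrier that comes to 24.4 kcal/mol in electronic energy with zero-point energy above the reactant at its lowest located minimum at ωB97M-V/def2-TZVP//B3LYP-D3(BJ)/def2-SVP in the gas phase. After that comes a barrier that comes to 23.7 kcal/mol in enthalpy above the reactant at its lowest located minimum at ωB97M-V/def2-TZVP//B3LYP-D3(BJ)/def2-SVP in the gas phase. The count then reaches a barrier that comes to 25.8 kcal/mol in free energy (harmonic, 1 atm) above the reactant at its lowest located minimum at ωB97M-V/def2-TZVP//B3LYP-D3(BJ)/def2-SVP in the gas phase. The other standard state gives a barrier that comes to 25.8 kcal/mol in free energy (harmonic, 1 M) above the reactant at its lowest located minimum at ωB97M-V/def2-TZVP//B3LYP-D3(BJ)/def2-SVP in the gas phase.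

The treatment of low modes after Grimme places each vibration's entropy between that of a harmonic oscillator and that of a free rotor, closer to the rotor the softer the vibration, while zero-point energy and enthalpy stay harmonic. With that treatment the step shows a barrier that comes to 25.4 kcal/mol in free energy (low modes after Grimme, 1 atm) above the reactant at its lowest located minimum at ωB97M-V/def2-TZVP//B3LYP-D3(BJ)/def2-SVP in the gas phase. The other standard state then gives a barrier that comes to 25.4 kcal/mol in free energy (low modes after Grimme, 1 M) above the reactant at its lowest located minimum at ωB97M-V/def2-TZVP//B3LYP-D3(BJ)/def2-SVP in the gas phase.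

Where does the count begin? The path itself runs from a minimum at its reactant end, and that is a starting point of its own. From there the step shows a barrier that comes to 27.0 kcal/mol in electronic energy above the minimum at the reactant end of the path at ωB97M-V/def2-TZVP//B3LYP-D3(BJ)/def2-SVP in the gas phase.

The step leads to the dienamine `[CH2:2]=[C:6](/[CH:8]=[C:1](/C)[NH:4]C)CC(C)C`, with the former H2 on N4 and a double bond between C2 and C6. The step has a reaction energy of 2.4 kcal/mol in electronic energy between the minima at the two ends of the path at B3LYP-D3(BJ)/def2-SVP in the gas phase. It also shows a reaction energy of 3.6 kcal/mol in electronic energy between the minima at the two ends of the path at ωB97M-V/def2-TZVP//B3LYP-D3(BJ)/def2-SVP in the gas phase. The calculation reports a reaction energy of 3.2 kcal/mol in electronic energy between the reactant and the product, each at its lowest located minimum at ωB97M-V/def2-TZVP//B3LYP-D3(BJ)/def2-SVP in the gas phase. The blind forecast of 5.0 kcal/mol for the reaction energy in electronic energy between the reactant and the product, each at its lowest located minimum at ωB97M-V/def2-TZVP//B3LYP-D3(BJ)/def2-SVP in the gas phase came out 1.8 kcal/mol too high, which counts as a hit.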